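For the step `O=[C:7]([N:9]=[N+:1]=[N-:8])[C:5](F)(F)F>>[N:8]#[N:1].O=[C:7]=[N:9][C:5](F)(F)F`, which bonds change between the labelled atoms, and what barrier does the calculation give?

The reactant, trifluoroacetyl azide, is drawn as `O=[C:7]([N:9]=[N+:1]=[N-:8])[C:5](F)(F)F`. Its carbonyl carbon C7 bears three substituents: the carbonyl oxygen, the trifluoromethyl group through C5, and the azide group through N9. The azide chain runs N9, N1, N8, with a formal positive charge on N1 and a formal negative charge on N8. C5 bears three fluorine atoms, and C7 is its fourth neighbour. No hydrogen atom stands anywhere in the molecule.

As drawn, from left to right, this step is a Curtius rearrangement.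

The change of neighbours centres on C5, C7 and N9. C5-C7 breaks and C5-N9 forms in the same step, which takes the trifluoromethyl group from carbon C7 to nitrogen N9. N9-N1 breaks as well, and the pair N1 and N8 departs as the separate molecule dinitrogen, `[N:8]#[N:1]`. N1-N8, a double bond as drawn in the reactant, is a triple bond there, and the formal charges on N1 and N8 are gone. C7-N9 rises to a double bond. The other product, `O=[C:7]=[N:9][C:5](F)(F)F`, is trifluoromethyl isocyanate: C7 now bears two double bonds, one to the oxygen and one to N9, and N9 bears C5 as its second neighbour. C5 keeps its three fluorine atoms.

Barriers from the reactant at its lowest located minimum, in electronic energy, in the gas phase, on geometries optimised at B3LYP-D3(BJ)/def2-SVP. This step's barrier reads 40.7 kcal/mol at B3LYP/def2-SVP and 41.0 kcal/mol at B3LYP-D3(BJ)/def2-SVP, a move by +0.3 kcal/mol. In its class, 203 steps computed alike, the same change comes to +0.3 kcal/mol in the median and to between -0.2 kcal/mol and +0.6 kcal/mol in eight of ten: this step lies inside that span. A small median move, +0.3 kcal/mol: on a next step of this class computed alike allow for 0.5 kcal/mol around the barrier at B3LYP/def2-SVP with the median added: so near the sum came to the barrier at B3LYP-D3(BJ)/def2-SVP in eight of ten or more of these steps. For this step the sum is 41.0 kcal/mol and the barrier at B3LYP-D3(BJ)/def2-SVP 41.0 kcal/mol: 0.0 kcal/mol apart, within the allowance. With the geometries unchanged, a better level, ωB97M-V/def2-TZVP, gives this step a barrier of 32.3 kcal/mol.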